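`Cl[C:9]([CH:2]=[C:4]=[O:7])=[O:6].C1CC1[CH:5]=[O:1]>>Cl[C:9]1=[CH:2][C:4](=[O:7])[O:1][C@@H:5](C2CC2)[O:6]1`

`Cl[C:9]([CH:2]=[C:4]=[O:7])=[O:6].[CH2:5]=[O:1]>>Cl[C:9]1=[CH:2][C:4](=[O:7])[O:1][CH2:5][O:6]1`

The pair shown is made of two reactions of a single class: from left to right as drawn, a [4+2] cycloaddition of an alpha-oxoketene with a carbonyl compound to a 1,3-dioxin-4-one each time.

One group is swapped between the two structures: the cyclopropyl member carries a cyclopropyl group on C5 of the carbonyl compound, and the hydrogen member carries a hydrogen in that place. The left-hand side of each reaction holds two molecules. One is the same ketene in both members, with chlorine on C9, C9 double-bonded to O6 and single-bonded to C2, C2 double-bonded to C4, and C4 double-bonded to O7. The other is the aldehyde, with C5 double-bonded to O1. The right-hand side of each reaction holds one molecule with a six-membered ring. That ring runs O1, C4, C2, C9, O6, C5 and back to O1. O6-C5 forms and C4-O1 forms, two new bonds that the left-hand side lacks. C5-O1 drops to a single bond, O6-C9 drops to a single bond, C2-C4 drops to a single bond, and C9-C2 rises to a double bond. The changed group sits directly on C5, an atom whose bonds change: on the left-hand side that atom is the carbonyl carbon, and on the right-hand side it is the ring carbon between O1 and O6.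

What is compared throughout is the reaction energy at B3LYP-D3(BJ)/def2-SVP in the gas phase; the structures of reactants and products were optimised once, at B3LYP-D3(BJ)/def2-SVP, and their harmonic frequencies come from that level too; for both members the reaction energy is taken between the separate, relaxed molecules of the two sides, right-hand side less left-hand side; lower means further towards the negative; at 1.0 kcal/mol or less apart, two reaction energies are too close to call; free energy is meant at 298.15 K, with each molecule as an ideal gas at 1 atm; a product that is one molecule has less free motion than the two reactants had, and only the free energy counts that loss of entropy.

Taken in electronic energy, the reaction energy is -18.5 kcal/mol in the cyclopropyl member's case and -24.5 kcal/mol in the hydrogen member's; the two differ by 6.0 kcal/mol, with the hydrogen member the lower.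

In free energy the reaction energy of the cyclopropyl member is 0.3 kcal/mol and that of the hydrogen member -5.7 kcal/mol, so that the hydrogen member lies 6.0 kcal/mol lower.

The difference, the hydrogen member's reaction energy less the cyclopropyl member's, is itself a reaction energy: that of a formal exchange, the hydrogen member's reaction run forwards and the cyclopropyl member's run backwards.

On going from electronic energy to free energy the reaction energy of the cyclopropyl member shifts by +18.8 kcal/mol, the one of the hydrogen member by +18.8 kcal/mol: the difference stays at -6.0 kcal/mol, the same to the tenth.

For this class the count runs over 824 pairs, which draw on 468 reactions: signs aside, the median is 19.7 kcal/mol for a reaction energy's shift and 0.4 kcal/mol for a difference's change, and 0.8 kcal/mol bounds the change in eight pairs out of ten; of 551 pairs with a lower member in electronic energy, that member is still the lower in free energy in 498, the other one in 3, and the call is too close in 50; this pair is part of that count.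

Looking ahead to the next pair of this class, the difference in electronic energy is kept as the estimate in free energy, with 0.8 kcal/mol either way covering eight cases out of ten; the ranking is kept in 498 of 551 ranked pairs; one reaction energy alone shifts by 19.7 kcal/mol in the median, at least double the 0.4 kcal/mol of a difference; agreement between the two settings is counted; the accuracy of the harmonic treatment is a separate matter.

The rule holds exactly here: the difference is the same to the tenth at both settings; and the hydrogen member keeps the lower reaction energy from electronic energy to free energy.

How often such an estimate holds was counted on some computed cases of the class; for further cases it may hold less often.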